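Let us start with what the drawing gives us: `O=[N+]([O-])c1ccc([C:7]2=[CH:8][C@H:9]3O[C@@H:2]2[CH:1]=[CH:3]3)cc1`. Six carbons make up a ring, and one oxygen bridges across it. That oxygen sits on C9 and C2, and each of these carbons holds one hydrogen. Two links run between them: C7 and C8 on one side, C1 and C3 on the other. Each link is drawn as a double bond. C7 carries the nitrophenyl group, C8 has a hydrogen, and C1 and C3 have a hydrogen each.

The fork is a question of which link leaves. On path 1 the bonds C9-C3 and C2-C1 break: `O=[N+]([O-])c1ccc([C:7]2=[CH:8][C@H:9]3O[C@@H:2]2[CH:1]=[CH:3]3)cc1>>O=[N+]([O-])c1ccc(-[c:7]2[cH:8][cH:9]o[cH:2]2)cc1.[CH:3]#[CH:1]`. C1 and C3 depart as acetylene, while C7, C8, C9, C2 and the oxygen stay as a furan ring with the nitrophenyl group on C7. On path 2 the bonds C9-C8 and C2-C7 break: `O=[N+]([O-])c1ccc([C:7]2=[CH:8][C@@H:9]3O[C@H:2]2[CH:1]=[CH:3]3)cc1>>O=[N+]([O-])c1ccc([C:7]#[CH:8])cc1.o1[cH:9][cH:3][cH:1][cH:2]1`. Here C7 and C8 depart as the arylacetylene, while C9, C3, C1, C2 and the oxygen stay as unsubstituted furan. The reactants drawn for the two paths are mirror images, and either enantiomer can take either path. In path 2 the nitrophenyl group stands on C7, an end of a breaking bond; in path 1 it stands on a carbon outside both breaking bonds.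

From the structures one would expect the nitrophenyl group to act directly on the breaking bond C2-C7 in path 2. The forecaster reasoned that a carbon losing its bond would develop partial radical and partial negative character at the transition state, and that conjugation with the nitrophenyl group would stabilise both. On path 1 the aryl group should be a spectator on the alkene that stays behind, and the transition state should resemble that of the parent system. The forecaster argued that product conjugation would pull toward path 1, but it judged that this lever would be the weaker one. The forecaster expected that path 2 would have the lower barrier.

The level is ωB97M-V/def2-TZVP//B3LYP-D3(BJ)/def2-SVP in the gas phase and the energies are given in electronic energy, unless something else is named; a barrier is counted from the reactant at its lowest located minimum. The blind forecast that path 2 would have the lower barrier does not hold: the barrier in electronic energy above the reactant at its lowest located minimum at ωB97M-V/def2-TZVP//B3LYP-D3(BJ)/def2-SVP in the gas phase on path 1, 41.5 kcal/mol, and that on path 2, 42.0 kcal/mol, are about the same.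

Setting the two heights side by side, the barrier in electronic energy above the reactant at its lowest located minimum at ωB97M-V/def2-TZVP//B3LYP-D3(BJ)/def2-SVP in the gas phase of path 2 and that of path 1 lie 0.5 kcal/mol apart, which counts as about the same. Path 1 and path 2 lie too close to name a winner.

What do the two saddle points look like? The charges are IAO charges and the bond orders are of Wiberg's kind, in the IAO basis, at B3LYP-D3(BJ)/def2-SVP. As for where each one stands along its path, the transition state is central in both paths. Our next question concerns the breaking bonds and the two carbons that bear the oxygen. The two paths are about the same in the mean share of their change in bond order that the two breaking bonds have made, the charge on C9 and the charge on C2, all at the transition state.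

Turning to how evenly each pair of bonds moves, the synchronicity at the transition state of path 2, 0.72, is smaller than that at the transition state of path 1, 0.94. Within path 2, at the transition state of path 2, C9-C8 is less advanced than C2-C7.

We look next at the two carbons that leave in each path. Path 1 has C1 with a charge of -0.21 e at the transition state of path 1 and C3 with a charge of -0.21 e. Path 2 has C7 with a charge of -0.05 e at the transition state of path 2 and C8 with a charge of -0.20 e.

Beyond the saddle points lie the separated products. The reaction energy in electronic energy between the separate, relaxed molecules of the two sides at ωB97M-V/def2-TZVP//B3LYP-D3(BJ)/def2-SVP in the gas phase on path 1, 16.2 kcal/mol, is higher than that on path 2, 14.8 kcal/mol. At this level, the reaction energies do not bear out the guess that product conjugation would pull toward path 1. For a last look at the two barriers, the barrier in electronic energy above the reactant at its lowest located minimum at B3LYP-D3(BJ)/def2-SVP in the gas phase on path 1, 36.7 kcal/mol, is higher than that on path 2, 33.7 kcal/mol.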